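`COC(=O)[CH2:4][CH2:9][O:1][C:2](C(F)(F)F)=[O:8]`

What does it take to make H4-O8 and to break H4-C4 and C9-O1 in `COC(=O)[CH2:4][CH2:9][O:1][C:2](C(F)(F)F)=[O:8]>>COC(=O)[CH:4]=[CH2:9].FC(F)(F)[C:2](=[O:1])[OH:8]`? As drawn, from left to right, this step is an ester pyrolysis (syn elimination of an acid from a carboxylic or carbonic ester). The reactant is an open chain with an ester group at each end. At one end stands a methyl ester, whose carbonyl carbon is bonded to C4. C4 is a methylene carbon: it bears that ester group, H4, a second hydrogen and C9. C9 is a methylene carbon as well, bonded to C4, to two hydrogens and to O1. O1 is the alkyl oxygen of the second ester and links C9 to C2, the carbonyl carbon of a trifluoroacetyl group. C2 carries the trifluoromethyl group, and O8 is its carbonyl oxygen. Along the chain, four atoms stand between H4 and O8: C4, C9, O1 and C2. H4-C4 breaks and H4-O8 forms, which passes H4 from carbon to the carbonyl oxygen. C9-O1 breaks, which parts the chain into two molecules. At the saddle point the reacting atoms H4, C4, C9, O1, C2 and O8 form a ring of six atoms, and the carbonyl group of the methyl ester is s-cis to the forming C4-C9 double bond. The methyl ester group and the trifluoromethyl group hold no bond that changes. One product is methyl acrylate: C4-C9 rises to a double bond, C4 keeps the ester group and one hydrogen, and C9 has two hydrogens. The other is trifluoroacetic acid: O1-C2 rises to a double bond, C2-O8 drops to a single bond, O1 is now the carbonyl oxygen, and O8 bears the former H4 as a hydroxyl group. Barriers from the reactant at its lowest located minimum, in electronic energy, in the gas phase, on geometries optimised at B3LYP-D3(BJ)/def2-SVP. The barrier of this step: 42.6 kcal/mol at B3LYP-D3(BJ)/def2-SVP; 41.0 kcal/mol at B3LYP-D3(BJ)/def2-TZVP; the move, -1.6 kcal/mol. Over 95 steps of the class, computed alike, that change has a median of -1.0 kcal/mol; its middle eight tenths run from -1.9 kcal/mol to 0.0 kcal/mol: this step lies inside that span. In eight of ten or more of these steps the class's median, added to the barrier at B3LYP-D3(BJ)/def2-SVP, gave the barrier at B3LYP-D3(BJ)/def2-TZVP to within 1.0 kcal/mol: on a next step of the class computed alike allow for that much. For this step too the sum came within the allowance: 41.6 kcal/mol, 0.6 kcal/mol from its barrier at B3LYP-D3(BJ)/def2-TZVP; taken as it is, the barrier at B3LYP-D3(BJ)/def2-SVP misses that at B3LYP-D3(BJ)/def2-TZVP by 1.6 kcal/mol; this step is itself among the 95 steps counted.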